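Study notes on one step, and on what its barrier means. Reaction as drawn: `Br[C:2]([CH:4]=[CH2:1])=[CH2:6].c1cc(C[CH:3]=[O:8])ccn1>>Br[C:2]1=[CH:4][CH2:1][O:8][C@H:3](Cc2ccncc2)[CH2:6]1`.

Bromine sits on C2, and C2 is bonded to C6 and C4. C1 and C6 are the two methylene ends of the diene, and C4 joins C2 to C1. In the aldehyde `[O:8]=[CH:3]Cc1ccncc1`, C3 is the carbonyl carbon, bearing O8 and a methylene group that leads to the pyridine ring.

C6-C3 forms, and C1-O8 forms. The product has a six-membered ring containing O8. C3-O8, C1-C4 and C2-C6 drop to single bonds, and C2-C4 rises to a double bond that keeps the bromine on C2.

The step drawn here, read from left to right, is a hetero-Diels-Alder reaction of a diene with a heterodienophile.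

The forecaster reasoned that a carbonyl group is a poor partner for an electron-neutral diene without a catalyst. It expected the bromine to do little to lower the gap. The forecaster reasoned that the gas phase offers no acid to activate the carbonyl. The climb should be hard for that reason. The forecaster expected the exchange of two pi bonds for two sigma bonds to release energy since one new bond would be a strong carbon-oxygen bond. It expected less release than in an all-carbon case because a carbonyl pi bond would be strong and because it mistakenly thought the product would lose conjugation with the bromine, which in fact still sits on an alkene carbon.

To pin the numbers down, the level is ωB97M-V/def2-TZVP//B3LYP-D3(BJ)/def2-SVP in the gas phase, the energies are given in electronic energy and a barrier is counted from the separated molecules, unless something else is named. The calculation gives a barrier that comes to 23.1 kcal/mol in electronic energy above the separated molecules at ωB97M-V/def2-TZVP//B3LYP-D3(BJ)/def2-SVP in the gas phase. The blind forecast of 27.0 kcal/mol for the barrier in electronic energy above the separated molecules at ωB97M-V/def2-TZVP//B3LYP-D3(BJ)/def2-SVP in the gas phase proved 3.9 kcal/mol too high.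

From where is the climb counted? The reference can be the two separated molecules or the complex that they form. The second count gives a barrier that comes to 27.9 kcal/mol in electronic energy above the complex of the two partners at ωB97M-V/def2-TZVP//B3LYP-D3(BJ)/def2-SVP in the gas phase. For the gap between the two zeros, counted from the complex of the two partners the barrier in electronic energy at B3LYP-D3(BJ)/def2-SVP in the gas phase is 6.8 kcal/mol higher than counted from the separated molecules. The depth of the complex is no sharp number here: in a double-zeta basis close partners borrow each other's basis functions, and that lowers both the complex and the transition state by a few kcal/mol against the separated molecules.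

Next question: what happens when the structures stay put and only the method changes? With the saddle point and the minima on both sides kept as optimised at B3LYP-D3(BJ)/def2-SVP, the barrier in electronic energy above the separated molecules in the gas phase comes to 17.1 kcal/mol at B3LYP-D3(BJ)/def2-SVP, 20.4 kcal/mol at ωB97X-D/def2-SVP, 23.6 kcal/mol at ωB97X-D/def2-TZVP and 23.1 kcal/mol at ωB97M-V/def2-TZVP. Shift by shift, set against B3LYP-D3(BJ)/def2-SVP, ωB97X-D/def2-SVP//B3LYP-D3(BJ)/def2-SVP raises the barrier, counted from the separated molecules, by 3.3 kcal/mol; both barriers are in electronic energy in the gas phase. Likewise, set against B3LYP-D3(BJ)/def2-SVP, ωB97X-D/def2-TZVP//B3LYP-D3(BJ)/def2-SVP raises the barrier, counted from the separated molecules, by 6.5 kcal/mol; both barriers are in electronic energy in the gas phase.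

Continuum media come last. The barrier, counted from the separated molecules, rises by 2.8 kcal/mol on the way from the gas phase into a conductor-like polarizable continuum model of acetonitrile, at B3LYP-D3(BJ)/def2-SVP, in electronic energy. With the other model of that solvent, the barrier, counted from the separated molecules, rises by 2.2 kcal/mol on the way from the gas phase into the SMD (solvation model based on density) continuum model of acetonitrile, at B3LYP-D3(BJ)/def2-SVP, in electronic energy. The barrier, counted from the separated molecules, rises by 1.5 kcal/mol on the way from the gas phase into a conductor-like polarizable continuum model of toluene, at B3LYP-D3(BJ)/def2-SVP, in electronic energy. Its companion model completes the set: the barrier, counted from the separated molecules, rises by 1.2 kcal/mol on the way from the gas phase into the SMD (solvation model based on density) continuum model of toluene, at B3LYP-D3(BJ)/def2-SVP, in electronic energy.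

Now, where the step leads. The step has a reaction energy of -30.4 kcal/mol in electronic energy between the separate, relaxed molecules of the two sides at ωB97M-V/def2-TZVP//B3LYP-D3(BJ)/def2-SVP in the gas phase. The blind forecast of -19.0 kcal/mol for the reaction energy in electronic energy between the separate, relaxed molecules of the two sides at ωB97M-V/def2-TZVP//B3LYP-D3(BJ)/def2-SVP in the gas phase proved 11.4 kcal/mol too high. The path has a reaction energy of -25.5 kcal/mol in electronic energy between the minima at the two ends of the path at ωB97M-V/def2-TZVP//B3LYP-D3(BJ)/def2-SVP in the gas phase. The same path has a reaction energy of -23.5 kcal/mol in electronic energy between the minima at the two ends of the path at B3LYP-D3(BJ)/def2-SVP in the gas phase.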